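Start at the reactant end, with every bond still as drawn. The molecule is `O=[CH:6][O:2][C:7](=O)[CH:5]=O`, and the whole change is `O=[CH:6][O:2][C:7](=O)[CH:5]=O>>O=[C:7]=[O:2].O=[CH:6][CH:5]=O`. What can be read off the structure? O2 links two carbon atoms: C6, which belongs to a formyl group, and C7, a carbonyl carbon that also holds the second formyl carbon, C5. The products are `O=[C:7]=[O:2]` and `O=[CH:6][CH:5]=O`. In the first, C7 and O2 stay joined. In the second, C6 and C5 are joined, which they are not in the reactant.

So the list of changes can be drawn up from the structures alone. C6-C5 forms. C7-C5 breaks. C6-O2 breaks. C7-O2 rises to a double bond. The four reacting atoms C6, O2, C7 and C5 form a ring of four atoms at the transition state.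

A list of bonds says nothing about how the change runs. What has to be known? Does the path go through one stage or several? Where on it does the transition state lie? How far has each bond come there? How high is the barrier?

To speak of how far a bond has come, a yardstick is needed: bond orders are Wiberg bond orders in the IAO basis. To speak of heights, a convention is needed as well: the level is B3LYP-D3(BJ)/def2-SVP in the gas phase and the energies are given in electronic energy, unless something else is named; a barrier is counted from the minimum at the reactant end of the path.

On the number of stages, the path has a single stage. That leaves one summit to locate, and the transition state comes at 52% of the stretch of the path in which the bonds change. By the bonds themselves, judged by how far the bond changes have come, the transition state is central.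

What do the three bonds around C6, C5, C7 and O2 look like close to that summit? The thing to check is whether the breaking bonds still hold anything and whether the new one holds anything yet. 51% into the stretch of the path in which the bonds change, the electronic energy at B3LYP-D3(BJ)/def2-SVP in the gas phase stands at 59.3 kcal/mol above the minimum at the reactant end of the path; C6-C5 is 2.02 Å long (bond order 0.32), C7-C5 is 1.87 Å long (0.46), C6-O2 is 1.85 Å long (0.37).

Is any pair of bonds told apart at the summit? For one pair the computed bond orders give a verdict: at the transition state, C6-O2 is further along than C6-C5.

Now the height. The path itself shows a barrier of 59.4 kcal/mol in electronic energy above the minimum at the reactant end of the path at B3LYP-D3(BJ)/def2-SVP in the gas phase. Does a second level of theory on the same geometries give another figure? The single-point energies yield a barrier of 61.2 kcal/mol in electronic energy above the minimum at the reactant end of the path at ωB97M-V/def2-TZVP//B3LYP-D3(BJ)/def2-SVP in the gas phase.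

What remains to be looked at is the product end of the stretch. The questions there are what is left of the two bonds that break, what C6-C5 has become, and where the energy stands. 99% into the stretch of the path in which the bonds change, the electronic energy at B3LYP-D3(BJ)/def2-SVP in the gas phase stands at 10.7 kcal/mol above the minimum at the reactant end of the path; C6-C5 is 1.62 Å long (bond order 0.87), C7-C5 is 2.42 Å long (0.03), C6-O2 is 2.23 Å long (0.05).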